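Which bonds have to break, and between which atoms, in `CC[C@@:7]1(C2CC2)[CH2:1][C:6](=O)[O:4]1>>CC[C:7](C1CC1)=[CH2:1].O=[C:6]=[O:4]`? As drawn, from left to right, this step is a loss of carbon dioxide from a beta-lactone ([2+2] cycloreversion to an alkene). Two bonds are lost, C1-C6 and C7-O4. You are looking at a reactant with a four-membered ring of three carbons and one oxygen. Walk round it: C7 is bonded to C1, C1 to C6, C6 to O4, and O4 back to C7. What is new on the product side? C1-C7 rises to a double bond, and O4-C6 rises to a double bond. Each of these lies between atoms that were already neighbours in the ring. The right side holds two molecules, the alkene `[CH2:1]=[C:7](CC)C1CC1` and carbon dioxide `O=[C:6]=[O:4]`. What sits at the reacting atoms? C7 carries an ethyl group and a cyclopropyl group, and it is a stereocentre as drawn on the left. C1 is a methylene carbon with two hydrogens, and it becomes the methylene end of the alkene. C6 carries the carbonyl oxygen outside the ring, and in carbon dioxide it has that oxygen on one side and O4 on the other. The stereo mark at C7 is gone on the right, where C7 is an alkene carbon.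

The comparison is of electronic energies in the gas phase; by reaction energy is meant the difference between the separate, relaxed molecules of the two sides; one set of geometries, optimised at B3LYP-D3(BJ)/def2-SVP, serves both levels. This step's reaction energy is -4.7 kcal/mol at B3LYP-D3(BJ)/def2-SVP and -3.9 kcal/mol at ωB97M-V/def2-TZVP; the shift is +0.8 kcal/mol. For this class (172 counted steps), the shift has its median at +1.2 kcal/mol; +0.3 kcal/mol to +1.7 kcal/mol holds eight of ten; this step, one of those counted, lies inside that span. For a further step in this class, the reaction energy at ωB97M-V/def2-TZVP is estimated as the one at B3LYP-D3(BJ)/def2-SVP plus 1.2 kcal/mol, usually to within 0.9 kcal/mol, that span's farthest reach from its median; it is the shift's spread that the margin measures: how near either level comes to the true value is another matter. On this step: -4.7 kcal/mol plus 1.2 kcal/mol gives -3.5 kcal/mol; at ωB97M-V/def2-TZVP the calculation gives -3.9 kcal/mol; the difference, 0.4 kcal/mol, is inside the margin.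

How often such an estimate holds was counted on some computed cases of the class; for further cases it may hold less often.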